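We start at the reactant end of the path, and we write the whole step on the board: `C[Si:6](C)(c1ccncc1)[CH2:8][C:3]#[N:1]>>C[Si:6](C)(c1ccncc1)[N:1]=[C:3]=[CH2:8]`. Let us read the left side atom by atom. Si6 carries two methyl groups, a pyridine ring bonded through the ring carbon opposite the ring nitrogen, and the methylene carbon C8. C8 is bonded to C3, and C3 is tied to N1 by a triple bond, so the left side holds a cyano group on a methylene end. Now the right side. Si6 keeps its two methyl groups and its pyridine ring, and its fourth bond goes to N1. The chain N1, C3, C8 has a double bond on each side of C3, and C8 ends as a terminal methylene carbon.

The step drawn here, read from left to right, is a 1,3 shift of silicon from carbon to nitrogen in alpha-silyl nitriles.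

Comparing the two sides, Si6-N1 forms and Si6-C8 breaks. In the drawing, C8-C3 rises to a double bond, and C3-N1 goes from a triple bond to a double bond. N1 and C8 are both bonded to C3 on the two sides of the drawing. The methyl groups and the pyridine ring stay bonded to Si6. The two ends of the step are clear to us, and what is open is how the path runs between them. Two conventions go on the board. The setting, unless another is named: electronic energy, B3LYP-D3(BJ)/def2-SVP, the gas phase, with a barrier measured from the minimum at the reactant end of the path. The bond orders are of Wiberg's kind, in the IAO basis and the charges are IAO charges.

Now we walk the path and keep our eyes on Si6 and its distances to N1 and C8: at 25% of the stretch of the path in which the bonds change, the electronic energy at B3LYP-D3(BJ)/def2-SVP in the gas phase is 45.4 kcal/mol above the minimum at the reactant end of the path, with Si6-N1 at 2.57 Å (bond order 0.07), Si6-C8 at 2.19 Å (0.51).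

Where does the transition state lie? The transition state comes at 41% of the stretch of the path in which the bonds change. How high is it? The calculation gives a 54.6 kcal/mol barrier at B3LYP-D3(BJ)/def2-SVP in the gas phase, in electronic energy, above the minimum at the reactant end of the path. Beside it stands a 52.3 kcal/mol barrier at ωB97M-V/def2-TZVP//B3LYP-D3(BJ)/def2-SVP in the gas phase, in electronic energy, above the minimum at the reactant end of the path. How far have the bonds at silicon come there, by their orders? Early or late is judged here by the bond orders: on average the two forming and breaking bonds have come 48% of their way at the transition state (early under 40%, late over 60%), which makes it central; the place on the way, in per cent of the stretch, is a second measure. Which of Si6-C8 and Si6-N1 has moved on further at that saddle point? Si6-C8 is further along than Si6-N1 at the transition state.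

On the far side of the saddle point we stay with Si6, N1 and C8: at 50% of the stretch of the path in which the bonds change, the electronic energy at B3LYP-D3(BJ)/def2-SVP in the gas phase is 51.2 kcal/mol above the minimum at the reactant end of the path, with Si6-N1 at 2.15 Å (bond order 0.35), Si6-C8 at 2.58 Å (0.12). At 50% of that stretch the path is not yet at its end: the energy there lies 44.0 kcal/mol above the minimum at the product end of the path. For the step as drawn, we have a 7.2 kcal/mol reaction energy at B3LYP-D3(BJ)/def2-SVP in the gas phase, in electronic energy, between the minima at the two ends of the path.

Do Si6-C8 and Si6-N1 change together, or one after the other? Along the path Si6-N1 lags behind Si6-C8. And where along the stretch does each bond reach its midpoint? Si6-C8 is half changed at 31% of the stretch of the path in which the bonds change, and Si6-N1 is half changed at 54% of that stretch.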